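We put the step on the board: `[CH:7]#[N+:9][CH2-:5].Fc1c(F)c(F)c(C[C:6]#[CH:8])c(F)c1F>>Fc1c(F)c(F)c(C[C:6]2=[CH:8][CH2:5][N:9]=[CH:7]2)c(F)c1F`. Let us read the left side atom by atom, and take the molecule that holds N9 to begin with. N9 carries the formal positive charge and has two neighbours, C7 and C5. C7 bears one hydrogen and is joined to N9 by a triple bond. C5 is a methylene end with the formal negative charge. The other molecule is a terminal alkyne. C8 is its outer carbon and bears one hydrogen. C6 is its inner carbon and carries a methylene linker, and that linker leads to a benzene ring with fluorine on all five remaining positions. The fluorinated ring therefore stands one carbon away from C6, and no fluorine sits on a reacting atom.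

The step drawn here, read from left to right, is a 1,3-dipolar cycloaddition of a nitrile ylide to an alkyne.

Now we read across the arrow. Two bonds form, C7-C6 and C5-C8, and each joins a carbon of one molecule to a carbon of the other. C7 ends up bonded to C6, the carbon with the linker, and C5 ends up bonded to C8, the carbon with the hydrogen. The product carries a five-membered ring. Going round it from C6 we pass C8, C5, N9 and C7. C6-C8 and C7-N9 are each drawn triple on the left and double on the right. The linker and the fluorinated ring appear unchanged on C6, and in the drawing no hydrogen moves from one atom to another.

We now leave the drawing for the calculation. What follows is electronic energy at B3LYP-D3(BJ)/def2-SVP in the gas phase, with each barrier counted from the complex of the two partners, wherever nothing else is named. The bond orders are of Wiberg's kind, in the IAO basis.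

Now we look at the distances C7-C6 and C5-C8 along the computed path. 26% of the way along the stretch of the path in which the bonds change, the electronic energy at B3LYP-D3(BJ)/def2-SVP in the gas phase lies 10.6 kcal/mol above the complex of the two partners; C7-C6 measures 2.46 Å (bond order 0.20), C5-C8 measures 2.46 Å (0.21).

Where does the transition state lie? 27% of the stretch of the path in which the bonds change lies before the transition state.

How far have the two forming bonds come at that saddle point? At the transition state the two forming bonds stand, on average, at 20% of their change in bond order; under 40% counts as early and over 60% as late, so it is early; the per cent of the stretch measures something else, the place on the way.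

How high is the saddle point? The calculation finds a barrier that comes to 10.5 kcal/mol above the complex of the two partners, in electronic energy at B3LYP-D3(BJ)/def2-SVP in the gas phase. Beside it stands a barrier that comes to 11.6 kcal/mol above the complex of the two partners, in electronic energy at ωB97M-V/def2-TZVP//B3LYP-D3(BJ)/def2-SVP in the gas phase. The path runs in one stage.

Then we return to C7-C6 and C5-C8 along the same path. 96% of the way along the stretch of the path in which the bonds change, the electronic energy at B3LYP-D3(BJ)/def2-SVP in the gas phase lies 71.0 kcal/mol below the complex of the two partners; C7-C6 measures 1.62 Å (bond order 0.99), C5-C8 measures 1.65 Å (0.97).

The path goes on beyond the point at 96% of that stretch: the energy there is still 17.8 kcal/mol above the minimum at the product end of the path. The calculation gives a -88.8 kcal/mol reaction energy between the minima at the two ends of the path, in electronic energy at B3LYP-D3(BJ)/def2-SVP in the gas phase.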